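Exam question: for the step `CO[C:5](=[O:9])[N-:3][N+:1]#[C:2]COC(C)=O>>CO[c:5]1[o:9][c:2](COC(C)=O)[n:1][n:3]1`, which bonds change, where does the transition state lie, and how high is the barrier?

One new bond has to be made, C2-O9, and the drawing shows none that breaks. Around it the drawn bonds shift: C2-N1 is a triple bond on the left and a double bond on the right, C5-O9 drops to a single bond, and N3-C5 rises to a double bond. The step drawn here, read from left to right, is a ring closure of an N-acyl nitrile imine to a 1,3,4-oxadiazole. The ring closes through the carbonyl oxygen of the alkoxycarbonyl group on nitrogen, not through that group's alkoxy oxygen. The product holds a five-membered ring. On the left, N1 carries the formal positive charge and N3 the formal negative charge. C2 bears the acetoxymethyl group, and C5 bears the methoxy group beside O9.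

How close have the two ends of the new bond come at the saddle point? The optimised structure has a C2-O9 distance of 2.24 Å at the transition state, against a C2-O9 distance of 1.37 Å at the product end of the path.

How far have the bonds changed by that point? For this question, the bond orders are of Wiberg's kind, in the IAO basis and the charges are IAO charges, at B3LYP-D3(BJ)/def2-SVP. The new bond stands at C2-O9 with a bond order of 0.22 at the transition state, and C2-O9 has covered 19% of the way to its product bond order. Among the bonds around it, the saddle point has C2-N1 with a bond order of 2.20, C5-O9 with a bond order of 1.58 and N3-C5 with a bond order of 1.16.

Which way do the charges on the two ends of the new bond go? The calculation has C2 with a charge of 0.07 e at the reactant end of the path, passing to C2 with a charge of 0.17 e at the transition state. Its partner has O9 with a charge of -0.49 e at the reactant end of the path, passing to O9 with a charge of -0.47 e at the transition state.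

Where does this structure lie between reactant and product? The saddle point is early, and the path runs in one stage.

How high is the climb to it? Here the level is ωB97M-V/def2-TZVP//B3LYP-D3(BJ)/def2-SVP in the gas phase, energies are told in free energy (low modes after Grimme, 1 atm) and a barrier is measured from the reactant at its lowest located minimum, save where something else is named. The calculation gives a barrier that comes to 9.3 kcal/mol above the reactant at its lowest located minimum, in free energy (low modes after Grimme, 1 atm) at ωB97M-V/def2-TZVP//B3LYP-D3(BJ)/def2-SVP in the gas phase.

What does a continuum medium do to the climb? The barrier, counted from the reactant at its lowest located minimum, rises by 1.3 kcal/mol on the way from the gas phase into the SMD (solvation model based on density) continuum model of acetonitrile, at B3LYP-D3(BJ)/def2-SVP, in electronic energy.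

Where does the step end? It closes with a reaction energy of -28.6 kcal/mol between the reactant and the product, each at its lowest located minimum, in free energy (low modes after Grimme, 1 atm) at ωB97M-V/def2-TZVP//B3LYP-D3(BJ)/def2-SVP in the gas phase.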